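Notes to self, one step, many levels. As drawn, `[CH2:2]=[CH:10][CH2:6][O:7][c:3]1[cH:11][cH:5][cH:8]c(C(F)(F)C(F)(F)F)c1` is a benzene ring with O7 on C3 and an allyl chain on O7: C6 is the methylene on oxygen, C10 the middle carbon, C2 the terminal methylene. C11 is the ring carbon next to C3 and bears a hydrogen, and C5 and C8 are the next ring carbons along. The pentafluoroethyl group stands on the ring carbon bonded to C8, and that carbon is one atom removed from C3 on the other side.

In `[CH2:6]=[CH:10][CH2:2][C@H:11]1[CH:5]=[CH:8]C(C(F)(F)C(F)(F)F)=C[C:3]1=[O:7]`, O7 is a carbonyl oxygen on C3, and C11 carries the allyl chain through C2 and keeps its hydrogen. C11-C2 forms and O7-C6 breaks. C3-O7 rises to a double bond, C6-C10 rises to a double bond, and C10-C2 drops to a single bond. In the ring, C5-C8 rises to a double bond, C11-C3 drops to a single bond and C11-C5 drops to a single bond. At the saddle point six of the labelled atoms, C3, O7, C6, C10, C2 and C11, form a ring, a boat, with C5-C8 outside it.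

That saddle point and the minima on both sides were optimised at B3LYP-D3(BJ)/def2-SVP in the gas phase; every other level here is a single point on those geometries. How high is the barrier at each level? How far apart do the levels put it? What is the reaction energy at each?

For these notes, energies are given in electronic energy at B3LYP-D3(BJ)/def2-SVP in the gas phase, unless something else is named, and a barrier is counted from the reactant at its lowest located minimum.

I take the shifts first, one functional after another, and one basis set after another where a functional comes twice. The level whose name opens with the same letters as the geometry's own comes up first, and set against B3LYP-D3(BJ)/def2-SVP, B3LYP/6-31G(d)//B3LYP-D3(BJ)/def2-SVP raises the barrier, counted from the reactant at its lowest located minimum, by 1.7 kcal/mol, both in electronic energy in the gas phase. On the basis set of the geometry's own level, with another functional, set against B3LYP-D3(BJ)/def2-SVP, PBE0-D3(BJ)/def2-SVP//B3LYP-D3(BJ)/def2-SVP raises the barrier, counted from the reactant at its lowest located minimum, by 4.0 kcal/mol, both in electronic energy in the gas phase. Two levels then share one further functional name. With the basis set of the geometry's own level once again, set against B3LYP-D3(BJ)/def2-SVP, ωB97X-D/def2-SVP//B3LYP-D3(BJ)/def2-SVP raises the barrier, counted from the reactant at its lowest located minimum, by 8.5 kcal/mol, both in electronic energy in the gas phase. With the other basis set of that pair, set against B3LYP-D3(BJ)/def2-SVP, ωB97X-D/6-311+G(d,p)//B3LYP-D3(BJ)/def2-SVP raises the barrier, counted from the reactant at its lowest located minimum, by 5.1 kcal/mol, both in electronic energy in the gas phase. One level is left, with its own functional name and its own basis set. Set against B3LYP-D3(BJ)/def2-SVP, M06-2X/def2-TZVP//B3LYP-D3(BJ)/def2-SVP raises the barrier, counted from the reactant at its lowest located minimum, by 8.8 kcal/mol, both in electronic energy in the gas phase.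

Now the barriers themselves, in the same order. The geometry's own level stands in front, with a barrier in electronic energy above the reactant at its lowest located minimum at B3LYP-D3(BJ)/def2-SVP in the gas phase that comes to 38.5 kcal/mol. For the level with the matching opening letters, the calculation gives a barrier in electronic energy above the reactant at its lowest located minimum at B3LYP/6-31G(d)//B3LYP-D3(BJ)/def2-SVP in the gas phase that comes to 40.2 kcal/mol. The next level has a barrier in electronic energy above the reactant at its lowest located minimum at PBE0-D3(BJ)/def2-SVP//B3LYP-D3(BJ)/def2-SVP in the gas phase that comes to 42.5 kcal/mol. The first of the pair comes out with a barrier in electronic energy above the reactant at its lowest located minimum at ωB97X-D/def2-SVP//B3LYP-D3(BJ)/def2-SVP in the gas phase that comes to 47.0 kcal/mol. The second of the pair has a barrier in electronic energy above the reactant at its lowest located minimum at ωB97X-D/6-311+G(d,p)//B3LYP-D3(BJ)/def2-SVP in the gas phase that comes to 43.6 kcal/mol. The run closes with a barrier in electronic energy above the reactant at its lowest located minimum at M06-2X/def2-TZVP//B3LYP-D3(BJ)/def2-SVP in the gas phase that comes to 47.4 kcal/mol.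

Then the two ends of the step, product set against reactant, in that order again. The geometry's own level has a reaction energy of 13.0 kcal/mol in electronic energy between the separate, relaxed molecules of the two sides at B3LYP-D3(BJ)/def2-SVP in the gas phase. The level with the matching opening letters has a reaction energy of 14.1 kcal/mol in electronic energy between the separate, relaxed molecules of the two sides at B3LYP/6-31G(d)//B3LYP-D3(BJ)/def2-SVP in the gas phase. The next one has a reaction energy of 13.0 kcal/mol in electronic energy between the separate, relaxed molecules of the two sides at PBE0-D3(BJ)/def2-SVP//B3LYP-D3(BJ)/def2-SVP in the gas phase. Within the pair, one level has a reaction energy of 11.8 kcal/mol in electronic energy between the separate, relaxed molecules of the two sides at ωB97X-D/def2-SVP//B3LYP-D3(BJ)/def2-SVP in the gas phase. The other has a reaction energy of 9.6 kcal/mol in electronic energy between the separate, relaxed molecules of the two sides at ωB97X-D/6-311+G(d,p)//B3LYP-D3(BJ)/def2-SVP in the gas phase. The run closes with a reaction energy of 15.0 kcal/mol in electronic energy between the separate, relaxed molecules of the two sides at M06-2X/def2-TZVP//B3LYP-D3(BJ)/def2-SVP in the gas phase.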